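`Fc1ccccc1-[c:12]1[cH:6][cH:4]c[c:9]([O:8][CH2:11][CH:2]=[CH2:5])[cH:3]1`

The bond to be made is C3-C5 and the bond to be broken is O8-C11, in the reaction `Fc1ccccc1-[c:12]1[cH:6][cH:4]c[c:9]([O:8][CH2:11][CH:2]=[CH2:5])[cH:3]1>>Fc1ccccc1[C:12]1=[CH:6][CH:4]=C[C:9](=[O:8])[C@@H:3]1[CH2:5][CH:2]=[CH2:11]`. On the left, O8 joins C9 of a benzene ring to an allyl chain: C11 is the methylene bonded to O8, C2 is the middle carbon and C5 is the terminal methylene of the double bond C2-C5. The same ring bears a fluorophenyl group on C12, and C3 is the ring carbon between C9 and C12. The fluorophenyl ring bears no label, and none of its bonds changes. Two ring carbons flank C9; C3 is the one that the drawn product connects to the chain, and the other carries no label. The new bond C3-C5 ties the ring to the end of the chain that is not bonded to O8, so the chain changes its point of attachment from C11 to C5. On the right, C11 is a terminal methylene: C11-C2 rises to a double bond and C2-C5 drops to a single bond. O8 stays on C9, and C9-O8 rises to a double bond, the carbonyl of a ketone. Inside the ring, C3-C9, C12-C3 and C4-C6 drop to single bonds and C6-C12 rises to a double bond, and the ring as drawn on the right is a cyclohexadienone. C3 keeps its hydrogen and has four single bonds, so it is a stereocentre, drawn as one of its two mirror forms. The six atoms C3, C9, O8, C11, C2 and C5 form the ring of the reacting atoms at the saddle point, in a chair shape; C12-C3, C4-C6 and C6-C12 lie outside that ring. How high is the barrier to this reorganisation of bonds? No structure was relaxed in a solvent: each number there rests on single points at the gas-phase geometries and is set against the gas phase; energies are electronic, at B3LYP-D3(BJ)/def2-SVP, the barrier counted from the minimum at the reactant end of the path; 0.5 kcal/mol or less counts as about the same. The calculation finds a barrier of 32.6 kcal/mol in the gas phase for the transfer of the chain from O8 to C3. With the conductor-like model, acetonitrile lowers the barrier by 1.5 kcal/mol; toluene lowers it by 0.8 kcal/mol. With SMD, acetonitrile lowers the barrier by 0.8 kcal/mol; toluene lowers it by 0.4 kcal/mol: the second counts as about the same as in the gas phase. The two continuum models part most for acetonitrile: SMD gives a barrier 0.7 kcal/mol higher than the conductor-like model. Charges are IAO charges. The labelled atoms are O8 and C11, C2 and C5 of the chain, and C3, C9, C12, C6 and C4 of the ring that carries it; at them C3-C5 forms, O8-C11 breaks, C9-O8, C11-C2 and C6-C12 rise to double bonds, and C2-C5, C3-C9, C12-C3 and C4-C6 drop to single bonds. The labelled atoms bear 0.20 e more charge, whatever its sign, at the transition state than at the reactant end of the path. In every 100 steps computed alike whose labelled atoms bear over 0.10 e more charge, signs aside, at the transition state, acetonitrile in the conductor-like model lowers the barrier in 64, raises it in 16 and leaves it about the same in 20: this step belongs to the 64 with the lower barrier; in SMD acetonitrile lowers this step's barrier.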